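In `C[C:7]1=[CH:13][CH:1]=[C:2](c2cccnc2)[CH2:8][CH2:9]1.Cl[C:6]#[CH:12]>>C[c:7]1[cH:13][cH:1][c:2](-c2cccnc2)[cH:8][cH:9]1.Cl[CH:6]=[CH2:12]`, the bonds to be made are H8-C12 and H9-C6, and the bonds to be broken are H8-C8 and C9-H9. As drawn, from left to right, this step is a transfer of two hydrogens from a cyclohexadiene to an alkyne, drawn as one step. The six-membered ring of the starting material carries a methyl group on C7 and a pyridine ring on C2. C8 and C9 are its two neighbouring saturated carbons, each with two hydrogens as drawn. H8 travels from C8 to C12, the alkyne carbon that bears hydrogen, and H9 travels from C9 to C6, the alkyne carbon that bears chlorine. The drawn products are a benzene ring, with its methyl group and pyridine ring in place, and chloroethene. C12-C6 goes from a triple bond to a double bond, while C8-C9, C8-C2, C9-C7 and C13-C1 gain double-bond character.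

The saddle point and the minima on both sides were optimised at B3LYP-D3(BJ)/def2-SVP, and each other level named below is a single point on those geometries. Unless something else is named, an energy here is an electronic energy at B3LYP-D3(BJ)/def2-SVP in the gas phase and a barrier is counted from the complex of the two partners. What does a change of level do to the barrier of this one saddle point? How high does that barrier stand at each level? And what energy separates the two ends of the path? The levels come in a fixed order: the functional of the optimisation with another basis set, then a second functional with two basis sets, then a third functional.

The opening single point keeps the functional of the optimisation: with B3LYP-D3(BJ)/def2-SVP as the reference, B3LYP-D3(BJ)/def2-TZVP//B3LYP-D3(BJ)/def2-SVP gives a barrier, counted from the complex of the two partners, that is 2.6 kcal/mol higher, in electronic energy in the gas phase. A second functional enters next: with B3LYP-D3(BJ)/def2-SVP as the reference, M06-2X/6-31G(d)//B3LYP-D3(BJ)/def2-SVP gives a barrier, counted from the complex of the two partners, that is 7.9 kcal/mol higher, in electronic energy in the gas phase. Its other basis set comes then: with B3LYP-D3(BJ)/def2-SVP as the reference, M06-2X/def2-TZVP//B3LYP-D3(BJ)/def2-SVP gives a barrier, counted from the complex of the two partners, that is 9.5 kcal/mol higher, in electronic energy in the gas phase. The third functional closes the series: with B3LYP-D3(BJ)/def2-SVP as the reference, ωB97M-V/def2-TZVP//B3LYP-D3(BJ)/def2-SVP gives a barrier, counted from the complex of the two partners, that is 9.6 kcal/mol higher, in electronic energy in the gas phase.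

With these differences stated, the barriers themselves come in the same order, opened by the level of the optimisation: one set of structures, the saddle point and the minima on both sides as optimised at B3LYP-D3(BJ)/def2-SVP, gives a barrier in electronic energy above the complex of the two partners in the gas phase of 26.3 kcal/mol at B3LYP-D3(BJ)/def2-SVP, 28.9 kcal/mol at B3LYP-D3(BJ)/def2-TZVP, 34.2 kcal/mol at M06-2X/6-31G(d), 35.8 kcal/mol at M06-2X/def2-TZVP and 35.9 kcal/mol at ωB97M-V/def2-TZVP.

The two ends of the path remain, a ring with two saturated carbons and an alkyne on one side, a benzene ring and an alkene on the other. The series opens with a -59.6 kcal/mol reaction energy in electronic energy between the minima at the two ends of the path at B3LYP-D3(BJ)/def2-SVP in the gas phase. Next in the same order stands a -58.7 kcal/mol reaction energy in electronic energy between the minima at the two ends of the path at B3LYP-D3(BJ)/def2-TZVP//B3LYP-D3(BJ)/def2-SVP in the gas phase. Then come a -57.6 kcal/mol reaction energy in electronic energy between the minima at the two ends of the path at M06-2X/6-31G(d)//B3LYP-D3(BJ)/def2-SVP in the gas phase and a -54.9 kcal/mol reaction energy in electronic energy between the minima at the two ends of the path at M06-2X/def2-TZVP//B3LYP-D3(BJ)/def2-SVP in the gas phase. The series closes with a -56.2 kcal/mol reaction energy in electronic energy between the minima at the two ends of the path at ωB97M-V/def2-TZVP//B3LYP-D3(BJ)/def2-SVP in the gas phase.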